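How high is the barrier for this ring to start moving? Here's the molecule: `c1(NC(N([C@H]2C[C@H]3C[C@]3(CC2)c2cccc(C#N)c2)[CH2:7][CH:6]2[CH2:3][CH2:8][N:4]([CH2:9][CH2:1]2)[C:5]([CH3:2])=O)=O)cc(Cl)c(cc1)F`. The step is a piperidine ring passing out of its chair. The ring runs C9-C1-C6-C3-C8-N4, and those are the atoms I'll follow. A neural network potential named OrbMol v2 yielded both geometries and energies. N4 carries an acetyl group through C5, with C2 as its methyl. C6 carries C7, a methylene leading to a urea nitrogen. That nitrogen also holds a cyclohexane fused to a cyclopropane, with a cyanophenyl group on the fusion carbon, and the other urea nitrogen holds a chlorofluorophenyl ring. Where does C7 stand on the chair? What shape does the ring reach? What happens around N4 at the top, and does the acetyl stay in line with the ring nitrogen? C7 on C6 is equatorial in the starting chair. The two minima are a chair and a twist-boat. At the top the sum of the three bond angles at N4 comes to 360°; it is about 360° in the chair and about 360° in the twist-boat. The twist about C5-N4 (zero when flat) is about 0° at the top. Now for the energies. The potential was built to copy ωB97M-V with def2-TZVPD. One convention to fix first. The zero is the starting minimum, in gas-phase electronic energy. The path passes through a saddle point 6.7 kcal/mol above the start. One starting conformer stands behind the barrier. From the twist-boat, the ring faces a barrier of 3.1 kcal/mol for the way back. The second minimum sits 3.6 kcal/mol above the first. The inverted chair lies beyond this step and was left out.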